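What could the forecaster see, and what was hidden from it? It saw the drawn structures, the list of bonds that change, and the method to be used. It saw no number of the calculation.

What do the structures say? The reactant `O[c:8]1[cH:4][n:2][nH:7][cH:5]1` is a ring of five atoms: C8, C4, N2, N7 and C5. C8 carries the hydroxy group, N7 carries a hydrogen. The products are `[N+:2](#[CH:4])[NH-:7]`, built from C4, N2 and N7, and `O[C:8]#[CH:5]`, built from C8 and C5. To get from one side to the other, C8-C4 breaks and C5-N7 breaks. These are two ring bonds, and the ring falls into two fragments. In the drawn products, C8 and C5 share a triple bond, and so do N2 and C4.

Where on the path did the forecaster place the saddle point? The forecaster reasoned that the ring is strongly stabilised and holds two strong bonds. It reasoned that the two fragments are high in energy. The reaction should therefore cost a great deal of energy, and the transition state was expected to lie late, close to the separated fragments.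

How high did it expect the barrier to be? The forecaster thought that the reverse step, the joining of the two fragments, would need almost no activation. The barrier was thus expected to stand only a little above the reaction energy.

What did it expect for the two breaking bonds? With a late saddle point, both should already be long. The forecaster argued that the hydroxy group on C8 pushes electron density toward C5. It reasoned that C5 and N7 would both be nucleophilic ends, so that their contact should be the weaker one. C5-N7 was therefore expected to be the longer of the two, and C8-C4 was expected to be somewhat shorter.

What geometry does the calculation give? The starting ring has C8-C4 at 1.42 Å at the reactant end of the path and C5-N7 at 1.37 Å. At the saddle point the calculation finds 2.25 Å for C8-C4 and 2.55 Å for C5-N7 at the transition state. The reacting atoms form a ring of five atoms there, and the path has a single stage.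

How much bonding is left in the two contacts? A word on terms comes in here: by bond order is meant the Wiberg bond order in the IAO basis, by charge the IAO charge, at B3LYP-D3(BJ)/def2-SVP. The calculation gives a C8-C4 bond order of 0.24 at the transition state and a C5-N7 bond order of 0.18. Set side by side, the bond order of C5-N7 at the transition state, 0.18, is smaller than that of C8-C4, 0.24. Counted as progress, C8-C4 has covered 82% of the way to its product bond order at the transition state, and C5-N7 has covered 86% of the way to its product bond order. As an average, the two breaking bonds have made 84% of their change in bond order on average. The calculation also gives a synchronicity of 0.97 at the transition state.

What of the two bonds that stay inside the fragments? The calculation gives a C8-C5 bond order of 2.55 at the transition state and an N2-C4 bond order of 2.14.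

Where does the charge sit? The forecaster's argument turned on C5 and N7. The starting ring has C5 with a charge of -0.18 e at the reactant end of the path and N7 with a charge of -0.10 e. The saddle point has C5 with a charge of -0.33 e at the transition state and N7 with a charge of -0.35 e.

What does the step cost? On the convention: energies are given in electronic energy at M06-2X/def2-TZVP//B3LYP-D3(BJ)/def2-SVP in the gas phase, unless something else is named, and a barrier is counted from the minimum at the reactant end of the path. The calculation gives a barrier of 121.4 kcal/mol in electronic energy above the minimum at the reactant end of the path at M06-2X/def2-TZVP//B3LYP-D3(BJ)/def2-SVP in the gas phase. For the step from end to end it gives a reaction energy of 107.5 kcal/mol in electronic energy between the minima at the two ends of the path at M06-2X/def2-TZVP//B3LYP-D3(BJ)/def2-SVP in the gas phase. At this level, and counted from the minimum at the product end, the reverse step needs more activation than the forecaster expected.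

What became of the guesses, one by one? On the place of the saddle point: the blind forecast that the transition state would be late holds: the saddle point is late. On the carbon-carbon contact: the blind forecast of 2.20 Å for C8-C4 at the transition state came out 0.05 Å too short, which counts as a hit. On the carbon-nitrogen contact: the forecast of 2.30 Å for C5-N7 came out 0.25 Å too short. On the height of the climb: the blind forecast of 88.0 kcal/mol for the barrier in electronic energy above the minimum at the reactant end of the path at M06-2X/def2-TZVP//B3LYP-D3(BJ)/def2-SVP in the gas phase came out 33.4 kcal/mol too low.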